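Start with what sits on the reacting atoms in `O=[C:5](O)[C@@H:8](O)[CH2:2]O>>O/[CH:2]=[CH:8]\O.O=[CH:5]O`: C5 is the carbon of a carboxylic acid group, C8 next to it carries one hydroxyl group and one hydrogen and is the stereocentre as drawn, and C2, the end carbon, carries a hydroxyl group and two hydrogens, one of them H2. In this step, as in every member of its class, a carbon-hydrogen bond forms, a carbon-carbon bond breaks, a carbon-hydrogen bond breaks and a carbon-carbon single bond becomes a double bond; the members are steps that start from one molecule, all from two public data sets and recomputed here. For the class it counts which bonds change and which of them share an atom, nothing else in the molecule; no member has more than 10 non-hydrogen atoms. The reactant, `O=[C:5](O)[C@@H:8](O)[CH2:2]O`, is glyceric acid, a chain of three carbons running C5, C8, C2, uncharged as drawn. One molecule splits into two here. H2 changes partners: the C2-H2 bond breaks and the C5-H2 bond forms. The C8-C5 bond breaks, parting the acid carbon from the chain. At the saddle point the reacting atoms C2, H2, C5 and C8 form a ring of four atoms. C8-C2 rises to a double bond. The products are the enediol `O/[CH:2]=[CH:8]\O`, where C2 and C8 each bear one hydroxyl group and one hydrogen, the two hydroxyl groups cis as drawn, and formic acid `O=[CH:5]O`, where C5 bears the former H2 in place of C8. The geometries come from B3LYP-D3(BJ)/def2-SVP; the barriers, electronic energies in the gas phase, count from the minimum at the reactant end of the path. This step's barrier is 77.2 kcal/mol at B3LYP-D3(BJ)/def2-SVP and 80.7 kcal/mol at ωB97M-V/def2-TZVP: it moves by +3.5 kcal/mol. In its class, 309 steps computed alike, the same change comes to +2.7 kcal/mol in the median and to between +0.1 kcal/mol and +5.4 kcal/mol in eight of ten: this step lies inside that span. What to allow for on a next step of this class computed alike: 2.7 kcal/mol around the barrier at B3LYP-D3(BJ)/def2-SVP with the class's median added, as in eight of ten or more of these steps. If nothing is added, this step's barrier at B3LYP-D3(BJ)/def2-SVP is 3.5 kcal/mol off the one at ωB97M-V/def2-TZVP; once the median is added the distance is 0.8 kcal/mol (the sum: 79.9 kcal/mol): within the allowance. This step is itself among the 309 steps counted.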